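`C/[N:8]=[N+:3](\C)[N-:4]C(=O)C(F)(F)F.C/[CH:7]=[CH:9]/[N+](=O)[O-]`

We need two new bonds on the board, N8-C7 and N4-C9, and the whole reaction reads `C/[N:8]=[N+:3](\C)[N-:4]C(=O)C(F)(F)F.C/[CH:7]=[CH:9]/[N+](=O)[O-]>>C[N:8]1[N:3](C)[N:4](C(=O)C(F)(F)F)[C@@H:9]([N+](=O)[O-])[C@@H:7]1C`. N8-N3 drops to a single bond, and C7-C9 drops to a single bond. As drawn, from left to right, this step is a 1,3-dipolar cycloaddition of an azimine to an alkene.

Let us read the partners one at a time. In `C/[N:8]=[N+:3](\C)[N-:4]C(=O)C(F)(F)F` the chain runs N8, N3, N4, with a formal positive charge on N3 and a formal negative charge on N4, and N4 carries the trifluoroacetyl group. In `C/[CH:7]=[CH:9]/[N+](=O)[O-]` C9 carries the nitro group and C7 carries a methyl group. The new bonds join the two ends of that chain to the two alkene carbons. The product `C[C@H]1[C@H]([N+](=O)[O-])N(C(=O)C(F)(F)F)N(C)N1C` is a five-membered ring. The saddle point we are discussing has the exo shape.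

How high does that saddle point stand? And when somebody quotes the barrier of this step, which number do they mean, and how far apart do the candidates lie?

Let us fix our convention: the level is ωB97M-V/def2-TZVP//B3LYP-D3(BJ)/def2-SVP in the gas phase and the energies are given in electronic energy, unless something else is named; a barrier is counted from the separated molecules. On that footing the calculation gives this step an 18.2 kcal/mol barrier in electronic energy above the separated molecules at ωB97M-V/def2-TZVP//B3LYP-D3(BJ)/def2-SVP in the gas phase.

What becomes of that number as we change the kind of energy? The vibrations enter next, and we write down a 19.8 kcal/mol barrier in electronic energy with zero-point energy above the separated molecules at ωB97M-V/def2-TZVP//B3LYP-D3(BJ)/def2-SVP in the gas phase. Moving along the board, we reach a 19.1 kcal/mol barrier in enthalpy above the separated molecules at ωB97M-V/def2-TZVP//B3LYP-D3(BJ)/def2-SVP in the gas phase. The next line carries a 34.7 kcal/mol barrier in free energy (harmonic, 1 atm) above the separated molecules at ωB97M-V/def2-TZVP//B3LYP-D3(BJ)/def2-SVP in the gas phase. Handling the low modes differently brings us to a 34.8 kcal/mol barrier in free energy (low modes after Grimme, 1 atm) above the separated molecules at ωB97M-V/def2-TZVP//B3LYP-D3(BJ)/def2-SVP in the gas phase.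

A standard state is the reference at which each species is taken to be present when its free energy is quoted, and for dissolved molecules that reference is a fixed concentration. With that reference in place, the calculation has a 32.8 kcal/mol barrier in free energy (harmonic, 1 M) above the separated molecules at ωB97M-V/def2-TZVP//B3LYP-D3(BJ)/def2-SVP in the gas phase. Beside it we write a 32.9 kcal/mol barrier in free energy (low modes after Grimme, 1 M) above the separated molecules at ωB97M-V/def2-TZVP//B3LYP-D3(BJ)/def2-SVP in the gas phase.

Now we freeze the structures and change only the method that evaluates them. What happens to the barrier across the levels we have? With the saddle point and the minima on both sides kept as optimised at B3LYP-D3(BJ)/def2-SVP, the barrier in electronic energy above the separated molecules in the gas phase comes to 9.0 kcal/mol at B3LYP-D3(BJ)/def2-SVP, 11.7 kcal/mol at M06-2X/6-31G(d), 19.0 kcal/mol at M06-2X/def2-TZVP, 12.1 kcal/mol at ωB97X-D/def2-SVP and 18.2 kcal/mol at ωB97M-V/def2-TZVP. Set against the geometry's own level, going from B3LYP-D3(BJ)/def2-SVP to M06-2X/6-31G(d)//B3LYP-D3(BJ)/def2-SVP, in electronic energy in the gas phase, raises the barrier, counted from the separated molecules, by 2.7 kcal/mol. On the same comparison, going from B3LYP-D3(BJ)/def2-SVP to ωB97X-D/def2-SVP//B3LYP-D3(BJ)/def2-SVP, in electronic energy in the gas phase, raises the barrier, counted from the separated molecules, by 3.1 kcal/mol. And for the third, going from B3LYP-D3(BJ)/def2-SVP to M06-2X/def2-TZVP//B3LYP-D3(BJ)/def2-SVP, in electronic energy in the gas phase, raises the barrier, counted from the separated molecules, by 10.0 kcal/mol.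

Where does the step lead? The step ends on a -16.3 kcal/mol reaction energy in electronic energy between the minima at the two ends of the path at B3LYP-D3(BJ)/def2-SVP in the gas phase. The ring closure shows a -21.7 kcal/mol reaction energy in electronic energy between the minima at the two ends of the path at ωB97M-V/def2-TZVP//B3LYP-D3(BJ)/def2-SVP in the gas phase.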